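How high is the barrier at the one bond we mark in each of our drawings? We put up `[cH:1]1[c:7]([c:2]2c([O:4]c3c(cc(NC4=NC[C@@](C)(CO)CO4)cc3F)F)c(C#N)cnc2[nH]1)-[c:6]1[cH:5]cc(OC)c[c:3]1[F:9]`, molecule A, and `c1[c:12](F)[c:13]([cH:17]c(c1F)N)-[n:15]1[c:18]2c(cc(F)c(N3CCNCC3)[cH:11]2)c(=O)c(C(O)=O)[cH:16]1`, molecule B. The step, each time, is a biaryl-type turn through the plane. In both drawings the marked bond leaves a benzene ring and lands on a fused ring system. There the likeness ends. In molecule A the axis C7-C6 joins carbon to carbon, and C7 sits in a five-membered ring that holds a nitrogen bearing hydrogen. In molecule B the axis N15-C13 joins carbon to the nitrogen of a six-membered ring that also holds a ketone and a carboxylic acid. Behind the geometries and energies stands the neural network potential OrbMol v2. We begin at the board with molecule A, whose benzene ring also carries a methoxy group. Of the four atoms beside the axis of molecule A, C3 bears a fluorine, C5 bears a hydrogen, C2 belongs to a fused ring and C1 bears a hydrogen. At the top C2 of molecule A faces C5 and C1 faces C3. The twist about C7-C6 of molecule A goes from about 50° at the outset to 2° at the top and to about 45° at the finish. We now look at O4, an ether oxygen on the ring carbon bonded to C2, which points toward the axis. Where C2 of molecule A passes C5, O4···H5 closes to 1.97 Å at the top. Where C1 of molecule A passes C3, H1···F9 closes to 2.07 Å at the top. We move across to molecule B, whose benzene ring also carries an amino group. Next to the axis of molecule B, C18 belongs to a fused ring, C16 bears a hydrogen, C12 bears a fluorine and C17 bears a hydrogen. At the top C18 of molecule B faces C17 and C16 faces C12. The angle between the two ring planes of molecule B is about 85° at the outset, 12° at the top and about 90° at the finish. We find H11 on the ring carbon bonded to C18, with a piperazine ring one carbon further along. On the edge where C18 of molecule B faces C17, the closest contact at the top is H11···H17 at 1.86 Å. Now we turn to the energies. Counting starts at the first minimum, with gas-phase electronic energy. We write down a 5.1 kcal/mol barrier for molecule A and an 18.9 kcal/mol barrier for molecule B. Each barrier comes from one starting conformer only. End minus start of molecule A comes to 0.3 kcal/mol, and the two count as level. The end minus the start of molecule B comes to 0.1 kcal/mol, and the two count as level. We set the pair side by side. The barrier of molecule B is 13.8 kcal/mol higher than that of molecule A. We keep the outer groups in view as well: molecule A carries a nitrile and a long ether arm, and molecule B carries its acid and its piperazine ring. The molecules differ in more than the groups beside the axis. We note where the numbers come from. The potential imitates ωB97M-V with def2-TZVPD. We add the count of paths last. Each molecule has one computed transition state here, and more may exist.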